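Notes to self on the cycloaddition of the fluorodiene with the bromoacrylate. What the forecaster could see: the two drawn reactants, the drawn product, the list of bonds that change, and the level and medium asked for. What it could not see: any length, any bond order, any energy from the calculation.

The structures, so I can find my way back. The whole step is `F/[CH:5]=[CH:8]/[CH:2]=[CH2:1].COC(=O)[C:9](Br)=[CH2:3]>>COC(=O)[C@@:9]1(Br)[CH2:1][CH:2]=[CH:8][C@H:5](F)[CH2:3]1`, and partner A is `[CH2:1]=[CH:2]/[CH:8]=[CH:5]/F`, which bears C1, C2, C5 and C8, and partner B is `[CH2:3]=[C:9](Br)C(=O)OC`, which bears C3 and C9. In partner A the fluorine stands on C5, and C1 is the methylene end of the four-carbon chain. In partner B the bromine and the ester group both stand on C9, and C3 is a methylene end. C1-C9 forms and C5-C3 forms, which closes a six-membered carbocycle in the product. C2-C8 rises to a double bond. C1-C2 drops to a single bond, C8-C5 drops to a single bond, and C9-C3 drops to a single bond. The reacting atoms form a ring of six atoms at the saddle point, and the approach is exo.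

Now the forecast, in brief. The forecaster reasoned that two unsymmetric partners should not have their two new bonds equally advanced. It reasoned that the ester group would make C3 the electrophilic end of partner B, so the bond to C3 should be the tighter of the two. The forecaster thought that C9, with bromine and ester group on it, would be the reluctant end, so the bond to C9 should stay long. The forecaster judged that fluorine would push the reactive weight of partner A toward C1, so that pairing C5 with C3 should be the electronically mismatched regiochemistry. For the barrier, the forecaster argued that the lack of a Lewis acid, the mismatch, the bromine and the cost of bringing two molecules together should all push it up. As for the position of the saddle point, the forecaster assumed that cycloadditions of this type would reach it with both bonds only partly made.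

On to the calculation, geometry first. The optimised saddle point has C1-C9 at 2.46 Å at the transition state. For this bond, the forecast of 2.50 Å for C1-C9 is 0.04 Å longer than the calculated value and counts as a hit. The other new bond comes out as C5-C3 at 2.08 Å. The forecast of 2.17 Å for C5-C3 is 0.09 Å longer than the calculated value and counts as a hit. At the far end of the path the ring is closed, with C1-C9 at 1.54 Å at the product end of the path and C5-C3 at 1.53 Å. The saddle point carries a single imaginary frequency of 486i cm-1.

How far have the bonds come? A convention before the values: by bond order is meant the Wiberg bond order in the IAO basis, by charge the IAO charge, at B3LYP-D3(BJ)/def2-SVP. In these terms C1-C9 has covered 25% of the way to its product bond order at the transition state, and C5-C3 has covered 43% of the way to its product bond order. Over the pair, the two forming bonds have made 34% of their change in bond order on average. On the question of where the saddle point lies along the way, the blind forecast that the transition state would be early holds: this is an early transition state.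

A side note on electron flow between the two molecules: partner A has given up 0.12 e of charge at the transition state, and the gap from the HOMO of partner A to the LUMO of partner B at B3LYP-D3(BJ)/def2-SVP, 4.8 eV, is smaller than the gap from the HOMO of partner B to the LUMO of partner A at B3LYP-D3(BJ)/def2-SVP, 6.3 eV.

Energies come next, and the convention for them: the level is ωB97M-V/def2-TZVP//B3LYP-D3(BJ)/def2-SVP in the gas phase and the energies are given in free energy (low modes after Grimme, 1 atm), unless something else is named; a barrier is counted from the separated molecules. Splitting the electronic climb into its parts, the 19.2 kcal/mol of electronic energy to distort partner A, the 10.4 kcal/mol of electronic energy to distort partner B and the electronic interaction energy of -18.6 kcal/mol between them add up to the barrier of 11.0 kcal/mol in electronic energy above the separated molecules at B3LYP-D3(BJ)/def2-SVP in the gas phase. The ring closure ends with a reaction energy of -30.9 kcal/mol in free energy (low modes after Grimme, 1 atm) between the separate, relaxed molecules of the two sides at ωB97M-V/def2-TZVP//B3LYP-D3(BJ)/def2-SVP in the gas phase. The climb itself is a 33.1 kcal/mol barrier in free energy (low modes after Grimme, 1 atm) above the separated molecules at ωB97M-V/def2-TZVP//B3LYP-D3(BJ)/def2-SVP in the gas phase. Regarding that height, the blind forecast of 29.0 kcal/mol for the barrier in free energy (low modes after Grimme, 1 atm) above the separated molecules at ωB97M-V/def2-TZVP//B3LYP-D3(BJ)/def2-SVP in the gas phase lies 4.1 kcal/mol under the calculated value.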